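`C[SiH:8](C)[CH2:7][CH:2]=[O:5]>>C[SiH:8](C)[O:5][CH:2]=[CH2:7]`

`C[SiH:8](C)[CH2:7][C:2](c1ccncc1)=[O:5]>>C[SiH:8](C)[O:5][C:2](c1ccncc1)=[CH2:7]`

The two reactions drawn here belong to one class: read from left to right, each is a 1,3-shift of a silyl group from carbon to oxygen.

In the hydrogen member and the 4-pyridyl member alike, the reacting atoms are the same four: the silicon Si8, which carries two methyl groups and one hydrogen; the methylene carbon C7; the carbonyl carbon C2; and the carbonyl oxygen O5. They make an open chain, with Si8 on C7, C7 on C2 and O5 on C2. In both reactions, Si8-O5 forms and Si8-C7 breaks, while C7-C2 rises to a double bond and C2-O5 drops to a single bond. The silicon keeps its two methyl groups and its hydrogen.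

The one group that changes sits on C2. In the hydrogen member, C2 carries a hydrogen, and the starting molecule is an aldehyde. In the 4-pyridyl member, C2 carries a six-membered pyridine ring, joined through the ring carbon opposite the ring nitrogen, and the starting molecule is a ketone. C2 keeps its three neighbours through the reaction. The changed group stands one bond from C7, which parts with the silicon, and one bond from O5, which takes it up.

The products are silyl enol ethers: O5 carries the dimethylsilyl group, and C7 is the methylene end of the double bond to C2. In the 4-pyridyl member, the pyridine ring stays on C2, the alkene carbon that bears the oxygen.

All barriers here come from one level, B3LYP-D3(BJ)/def2-SVP, in the gas phase; at 1.0 kcal/mol or less a gap counts as too close to call; both kinds of energy are asked on one set of geometries, optimised at B3LYP-D3(BJ)/def2-SVP, with the harmonic frequencies from there; the zero of both barriers is the reactant at its lowest located minimum; for the free energies every molecule counts as an ideal gas at 1 atm and 298.15 K.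

In electronic energy, the hydrogen member has a barrier of 35.0 kcal/mol and the 4-pyridyl member one of 33.8 kcal/mol: the 4-pyridyl member has the lower one, by 1.2 kcal/mol.

The barriers in free energy are 35.3 kcal/mol for the hydrogen member and 34.6 kcal/mol for the 4-pyridyl member: 0.7 kcal/mol apart, and so too close to call.

Going from electronic energy to free energy, the barrier of the hydrogen member moves by +0.3 kcal/mol, that of the 4-pyridyl member by +0.8 kcal/mol; the gap, the 4-pyridyl member's barrier less the hydrogen member's, goes from -1.2 kcal/mol to -0.7 kcal/mol: a move of 0.5 kcal/mol.

With 196 pairs of 185 reactions of this class counted, barriers move by 0.4 kcal/mol in the median, gaps by 0.5 kcal/mol, each taken without its sign; in eight of ten pairs the gap moves by 0.9 kcal/mol at most; 127 of the pairs have a gap that is called in electronic energy: in free energy the order is kept in 105 of these, turned round in none and too close to call in 22; this pair is one of those counted.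

Should a further pair of this class come up, take the gap in electronic energy as the estimate of the gap in free energy, usually to within 0.9 kcal/mol; a barrier by itself moves by 0.4 kcal/mol in the median, no further than a gap (0.5 kcal/mol); the 0.9 kcal/mol comes from the spread of the gaps' moves and holds nothing of the error of the harmonic treatment.

With 0.5 kcal/mol, the move of this pair's gap lies within the 0.9 kcal/mol that eight of ten keep; the pair's order, called in electronic energy, comes too close to call in free energy.

How often such an estimate holds was counted on some computed cases of the class; for further cases it may hold less often.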